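A: What barrier does `O=C(O[CH3:1])[C:9]#[N:8]>>O=C1O[CH2:1]/[C:9]1=[N:8]\[H]` have, and how far does that number differ from one level of theory to another?

B: Let us start with the bonds. C1-C9 has to form, N8-H1 has to form, and C1-H1 has to break. C9-N8, drawn as a triple bond in the reactant, drops to a double bond. Read those changes as one story: H1 leaves C1, the carbon of the methyl group on the ester oxygen, and ends up on N8, the nitrogen of the cyano group. C1 then bonds to C9, the carbon of that same cyano group. The product is drawn with a ring of four atoms: C1, C9, the carbonyl carbon and the ring oxygen. At the saddle point the reacting atoms form a ring of four atoms as well.

Now to your question. The saddle point and the minima on both sides were optimised at B3LYP-D3(BJ)/def2-SVP, and every other level here is a single point on those same geometries. So there are two things to ask. How high is the saddle point above the reactant end of the path at the geometry's own level? And what does each single point give for that same climb?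

The level is B3LYP-D3(BJ)/def2-SVP in the gas phase and the energies are given in electronic energy, unless something else is named; a barrier is counted from the minimum at the reactant end of the path. For the first question, the calculation finds a barrier in electronic energy above the minimum at the reactant end of the path at B3LYP-D3(BJ)/def2-SVP in the gas phase that comes to 90.2 kcal/mol. Beside it stands a reaction energy in electronic energy between the minima at the two ends of the path at B3LYP-D3(BJ)/def2-SVP in the gas phase that comes to 6.2 kcal/mol.

The second question comes next, and we take its answers one at a time, keeping both numbers in view for each.

The step has a barrier in electronic energy above the minimum at the reactant end of the path at B3LYP/def2-SVP//B3LYP-D3(BJ)/def2-SVP in the gas phase that comes to 90.4 kcal/mol. The two ends of the path are then separated by a reaction energy in electronic energy between the minima at the two ends of the path at B3LYP/def2-SVP//B3LYP-D3(BJ)/def2-SVP in the gas phase that comes to 6.2 kcal/mol. Going from B3LYP-D3(BJ)/def2-SVP to B3LYP/def2-SVP//B3LYP-D3(BJ)/def2-SVP, in electronic energy in the gas phase, moves the barrier, counted from the minimum at the reactant end of the path, by 0.2 kcal/mol, which counts as about the same.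

Next comes a barrier in electronic energy above the minimum at the reactant end of the path at M06-2X/def2-TZVP//B3LYP-D3(BJ)/def2-SVP in the gas phase that comes to 94.0 kcal/mol. With it goes a reaction energy in electronic energy between the minima at the two ends of the path at M06-2X/def2-TZVP//B3LYP-D3(BJ)/def2-SVP in the gas phase that comes to 8.4 kcal/mol. Going from B3LYP-D3(BJ)/def2-SVP to M06-2X/def2-TZVP//B3LYP-D3(BJ)/def2-SVP, in electronic energy in the gas phase, raises the barrier, counted from the minimum at the reactant end of the path, by 3.8 kcal/mol.

For the same saddle point and minima, the computed values are then a barrier in electronic energy above the minimum at the reactant end of the path at ωB97M-V/def2-TZVP//B3LYP-D3(BJ)/def2-SVP in the gas phase that comes to 92.8 kcal/mol and, for the two ends, a reaction energy in electronic energy between the minima at the two ends of the path at ωB97M-V/def2-TZVP//B3LYP-D3(BJ)/def2-SVP in the gas phase that comes to 5.6 kcal/mol. Going from B3LYP-D3(BJ)/def2-SVP to ωB97M-V/def2-TZVP//B3LYP-D3(BJ)/def2-SVP, in electronic energy in the gas phase, raises the barrier, counted from the minimum at the reactant end of the path, by 2.6 kcal/mol.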